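Start where nothing has yet changed: two separate molecules lying side by side. One is `[CH:1]#[N+:9][NH-:3]`, a chain of three heavy atoms in which the carbon C1 is triply bonded to the positively charged N9, and N9 carries the negatively charged N3 with its one hydrogen. The other is `Fc1ccc([C:6]#[CH:4])cc1`, a fluorophenyl ring with an ethynyl group para to the fluorine; C6 is the alkyne carbon attached to the ring, and C4 is the terminal carbon with its hydrogen.

The product is `Fc1ccc(-[c:6]2[cH:1][n:9][nH:3][cH:4]2)cc1`, a five-membered ring of three carbons and two nitrogens that bears the fluorophenyl group on C6. Reading the labels round that ring tells which ends meet. C1 joins the aryl-bearing carbon, so C1-C6 forms. The nitrogen with the hydrogen joins the terminal carbon, so N3-C4 forms. These two are the only new bonds, and no bond is cut outright. Inside the two partners, the triple bonds drawn for C1-N9 and for C6-C4 are no longer triple in the product ring. The reacting atoms C1, N9, N3, C4 and C6 make up a ring of five atoms at the transition state.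

That leaves several things open. How high is the climb? Where on the way does the top lie? How close have the two pairs of atoms come at that point? Does the path run through in one go or does it pause? And what does the ring look like when the changes are almost over?

Two conventions are needed for what comes next. For the energies, the level is B3LYP-D3(BJ)/def2-SVP in the gas phase and the energies are given in electronic energy, unless something else is named; a barrier is counted from the complex of the two partners. For the bonds, by bond order is meant the Wiberg bond order in the IAO basis.

Now walk from the reactant end and watch the two gaps, C1 to C6 and N3 to C4. The place to stop is the top of the energy curve, and the transition state comes at 22% of the stretch of the path in which the bonds change. At that spot both contacts can be checked against each other: 22% into the stretch of the path in which the bonds change, the electronic energy at B3LYP-D3(BJ)/def2-SVP in the gas phase stands at 11.6 kcal/mol above the complex of the two partners; C1-C6 is 2.34 Å long (bond order 0.23), N3-C4 is 2.37 Å long (0.22). As for which of the two has come further there, C1-C6 and N3-C4 are about equally far along at the transition state. On the position of the summit, judged by how far the bond changes have come, the transition state is early.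

The climb itself comes out as an 11.6 kcal/mol barrier in electronic energy above the complex of the two partners at B3LYP-D3(BJ)/def2-SVP in the gas phase. A second look at the same geometries with another functional yields a 13.1 kcal/mol barrier in electronic energy above the complex of the two partners at ωB97M-V/def2-TZVP//B3LYP-D3(BJ)/def2-SVP in the gas phase.

Is there any resting place beyond the top? On this the calculation is plain: the path has a single stage.

What remains is the product end. The things to look at there are the same two distances, now as ring bonds, and the energy of the closed ring against the starting pair: 99% into the stretch of the path in which the bonds change, the electronic energy at B3LYP-D3(BJ)/def2-SVP in the gas phase stands at 89.9 kcal/mol below the complex of the two partners; C1-C6 is 1.47 Å long (bond order 1.23), N3-C4 is 1.45 Å long (1.20).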